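Which bonds have to be made and broken in `CC[C:9](C)=[N+:4]=[N-:8].COC(=O)OC[C:1]#[CH:2]>>CC[C@@:9]1(C)[N:4]=[N:8][CH:2]=[C:1]1COC(=O)OC`? C9-C1 and N8-C2 are the two new bonds, and they close onto the two carbons of the triple bond. No bond is drawn as broken outright. C9-N4 drops to a single bond. C1-C2, a triple bond on the left, stands as a double bond on the right. C9 carries an ethyl and a methyl group, C1 carries the side chain with the carbonate, and C2 carries a hydrogen. The new ring as drawn holds five atoms: C9, N4, N8, C2 and C1.

As drawn, from left to right, this step is a 1,3-dipolar cycloaddition of a diazo compound to an alkyne.

Where does the geometry of this step come from? The saddle point and the minima on both sides were optimised at B3LYP-D3(BJ)/def2-SVP, in gas phase, and at the saddle point the reacting atoms form a ring of five atoms. Every other level here is a single point on those structures. Two questions are open. What does going from the geometry's own level to each of the others do to the barrier? And what barrier stands at each level?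

Energies are given in electronic energy at B3LYP-D3(BJ)/def2-SVP in the gas phase and a barrier is counted from the separated molecules, unless something else is named.

The level whose name begins like that of the geometry comes first. With B3LYP-D3(BJ)/def2-SVP as the reference, B3LYP/6-31G(d)//B3LYP-D3(BJ)/def2-SVP gives a barrier, counted from the separated molecules, that is 8.1 kcal/mol higher, in electronic energy in the gas phase. Two levels that share a basis set come next. With B3LYP-D3(BJ)/def2-SVP as the reference, M06-2X/def2-TZVP//B3LYP-D3(BJ)/def2-SVP gives a barrier, counted from the separated molecules, that is 5.5 kcal/mol higher, in electronic energy in the gas phase. Third in line, with B3LYP-D3(BJ)/def2-SVP as the reference, ωB97X-D/def2-TZVP//B3LYP-D3(BJ)/def2-SVP gives a barrier, counted from the separated molecules, that is 5.9 kcal/mol higher, in electronic energy in the gas phase.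

How high is the barrier itself, level by level? In the calculation, the barrier in electronic energy above the separated molecules in the gas phase, always with the saddle point and the minima on both sides as optimised at B3LYP-D3(BJ)/def2-SVP, comes to 5.6 kcal/mol at B3LYP-D3(BJ)/def2-SVP, 13.7 kcal/mol at B3LYP/6-31G(d), 11.1 kcal/mol at M06-2X/def2-TZVP and 11.5 kcal/mol at ωB97X-D/def2-TZVP.

What remains is the energy of the whole step, from the two molecules on the left to the ring on the right. From the geometry's own level comes a reaction energy that comes to -61.1 kcal/mol in electronic energy between the separate, relaxed molecules of the two sides at B3LYP-D3(BJ)/def2-SVP in the gas phase. The level after it in the order yields a reaction energy that comes to -54.7 kcal/mol in electronic energy between the separate, relaxed molecules of the two sides at B3LYP/6-31G(d)//B3LYP-D3(BJ)/def2-SVP in the gas phase. Next stands a reaction energy that comes to -58.3 kcal/mol in electronic energy between the separate, relaxed molecules of the two sides at M06-2X/def2-TZVP//B3LYP-D3(BJ)/def2-SVP in the gas phase. The series closes with a reaction energy that comes to -61.5 kcal/mol in electronic energy between the separate, relaxed molecules of the two sides at ωB97X-D/def2-TZVP//B3LYP-D3(BJ)/def2-SVP in the gas phase.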